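The reaction `CC(=O)c1cccc(-[n:4]2[n:8][c:6](C)[o:5][c:1]2=O)c1>>CC(=O)c1cccc([N-:4][N+:8]#[C:6]C)c1.O=[C:1]=[O:5]` carries a methyl group on C6, a carbonyl oxygen outside the ring on C1, and an aryl group on N4, while N8 bears no substituent and O5 stands between C1 and C6. The step drawn here, read from left to right, is a loss of carbon dioxide from a 1,3,4-oxadiazol-2(3H)-one to a nitrile imine. The reactant holds one five-membered heterocycle and one benzene ring. Read around the heterocycle, the atoms run N4, N8, C6, O5, C1 and back to N4. The benzene ring is joined to the heterocycle through N4, and it bears an acetyl group in the meta position to that nitrogen. The acetyl group stands apart from the reacting atoms, and it is drawn the same on both sides of the arrow. Drawn with localised bonds, the heterocycle has a double bond between C6 and N8, and single bonds link all its other ring atoms. C1 is bonded to N4, to O5 and to its carbonyl oxygen; C6 is bonded to N8, to O5 and to the methyl carbon.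

Two bonds break in this step, C6-O5 and N4-C1, and no new bond between two separate atoms is drawn. One molecule thus gives two. The atoms C1 and O5 leave with the carbonyl oxygen as carbon dioxide, in which C1-O5 rises to a double bond. The other fragment keeps the aryl group on N4 and the methyl group on C6. Its chain runs from the aryl group through N4 and N8 to C6. The bond C6-N8, drawn double in the heterocycle, is drawn triple in this product. The bond N8-N4 is drawn single on both sides. In the product N4 bears a formal negative charge and N8 a formal positive charge, whereas the reactant is drawn with no formal charges.

How far a bond has come means the share that it has made of its change in Wiberg bond order between the path's two ends; energies are electronic, at B3LYP-D3(BJ)/def2-SVP, in the gas phase, counted from the minimum at the reactant end of the path. The step has a barrier of 53.1 kcal/mol and a reaction energy of +37.0 kcal/mol. At the saddle point C6-O5 measures 2.30 Å (bond order 0.15) and N4-C1 measures 1.75 Å (bond order 0.54). 70%: so far, on the mean, the two breaking bonds have come at the saddle point; over 44 steps of the class, computed alike, the median is 70%, and the middle eight tenths run from 68% to 70%: this step lies at the upper edge of that span, within a point of its end. Of these steps the half with a reaction energy of +37.1 kcal/mol or under has its saddle points at a median of 70%, the other half at 70%: within a point of each other: in this class the two halves do not part; this step is of the less uphill half. From class to class: of the 116 classes computed alike, the third whose median reaction energies are the most downhill (-107.7 kcal/mol to -31.9 kcal/mol) has its classes' saddle points at a median of 27%, the middle third 40%, the third at the uphill end (-6.0 kcal/mol to +37.8 kcal/mol) 51%; this step's class, at +37.1 kcal/mol, is of the last third; for related steps textbooks know this direction, the more downhill the earlier the saddle point, as the Hammond postulate. Over the steps of this step's class the bond in C6-O5's place is the further along at the saddle point in 98 of every 100, the one in N4-C1's place in 0; in 2 the two are level or no call can be made; in this step C6-O5 is the further along. Eight of ten or more of the steps of this step's class keep within 2 points of its median; allow for as much on a next step of the class.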